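`CCC(=O)[N-:4][N+:8](C)=[CH2:2].FC(F)(F)OC[C:6]#[CH:5]>>CCC(=O)[N:4]1[N:8](C)[CH2:2][CH:5]=[C:6]1COC(F)(F)F`

`CCC(=O)[N-:4][N+:8](C)=[CH2:2].FC(F)(F)C[C:6]#[CH:5]>>CCC(=O)[N:4]1[N:8](C)[CH2:2][CH:5]=[C:6]1CC(F)(F)F`

Read from left to right, both reactions drawn here are of one class: each is a 1,3-dipolar cycloaddition of an azomethine imine to an alkyne.

In both reactions the partner of the alkyne is the same azomethine imine, a chain of the three atoms C2, N8 and N4. C2 is a methylene end, doubly bonded to N8; N8 carries a methyl group and the formal positive charge; N4 carries the formal negative charge and a propanoyl group, joined through its carbonyl carbon. The alkyne is terminal in both reactions: C5 carries a hydrogen, C6 carries a methylene group, and C5-C6 is a triple bond. The bond changes as drawn are the same in the two members: C2-C5 forms, N4-C6 forms, and no bond breaks. C2-N8 drops to a single bond, and C5-C6 stands as a double bond in the product. The one group that is changed stands on the methylene attached to C6: the trifluoromethoxy member has a trifluoromethoxy group there, bound through its oxygen, and the trifluoromethyl member has a trifluoromethyl group, bound through its carbon. In each member the group is two bonds away from C6, on an atom that neither gains nor loses a bond. Each product is a neutral five-membered ring of N4, N8, C2, C5 and C6, with the propanoyl group on N4, the methyl group on N8, and on C6 the methylene bearing the changed group.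

Each structure is the one optimised in the gas phase, with the solvent model added by a single-point calculation; a gap is called only where it is larger than 1.0 kcal/mol; the numbers compared are electronic energies at B3LYP-D3(BJ)/def2-SVP; both members' barriers are counted from the separated molecules.

For the trifluoromethoxy member the barrier in the gas phase is 4.2 kcal/mol, for the trifluoromethyl member it is 7.0 kcal/mol: the two lie 2.8 kcal/mol apart, and the trifluoromethoxy member has the lower barrier.

In a conductor-like polarizable continuum model of toluene the calculation gives 5.9 kcal/mol for the trifluoromethoxy member and 8.3 kcal/mol for the trifluoromethyl member; the gap is 2.4 kcal/mol, and the lower barrier is the trifluoromethoxy member's.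

Going from the gas phase to the conductor-like model of toluene, the barrier of the trifluoromethoxy member moves by +1.7 kcal/mol, that of the trifluoromethyl member by +1.3 kcal/mol; the gap, the trifluoromethyl member's barrier less the trifluoromethoxy member's, goes from +2.8 kcal/mol to +2.4 kcal/mol: a move of 0.4 kcal/mol.

With 150 pairs of 171 reactions of this class counted, the median size of a barrier's move is 1.8 kcal/mol, that of a gap's move 0.3 kcal/mol; 0.7 kcal/mol or less is the move of eight gaps in ten; where the gap is called in the gas phase, in 104 pairs, the order holds in the conductor-like model of toluene in 92, turns in none and is too close to call in 12; this pair is among those counted.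

With a further pair of the class in view, carry the gap over from the gas phase to the conductor-like model of toluene unchanged and allow 0.7 kcal/mol, which covers eight cases of ten; a single barrier is another matter: its median move, 1.8 kcal/mol, is at least twice the gap's, 0.3 kcal/mol; how true the continuum model is lies outside these numbers.

This pair's gap moves by 0.4 kcal/mol, within the allowance of 0.7 kcal/mol; the trifluoromethoxy member has the lower barrier in the gas phase and in the conductor-like model of toluene alike: the order holds.

How often such an estimate holds was counted on some computed cases of the class; for further cases it may hold less often.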